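`C[Si](C)(C)C[C@H:6]1[CH:8]=[CH:4][C:2]1=O>>C[Si](C)(C)C/[CH:6]=[CH:8]/[CH:4]=[C:2]=O`

`O=[C:2]1[CH:4]=[CH:8][C@H:6]1c1cccnc1>>O=[C:2]=[CH:4]/[CH:8]=[CH:6]/c1cccnc1`

As drawn, from left to right, either reaction is an electrocyclic ring opening of a cyclobutenone to a vinylketene.

Same core in both: an all-carbon, four-membered ring holding a ketone carbonyl and one ring double bond. Going round the ring by label, C2 carries the oxygen, C4 and C8 are the alkene carbons, and C6 is the saturated carbon, a stereocentre with one hydrogen, bonded back to C2. For both members, C2-C6 breaks, and no bond forms between atoms that were apart. C2-C4 rises to a double bond, C8-C6 rises to a double bond, and C4-C8 drops to a single bond. The one thing changed is the group on C6, directly on an atom that loses a bond. In the (trimethylsilyl)methyl member, C6 bears a methylene carbon, and that carbon carries the trimethylsilyl group. In the 3-pyridyl member, C6 bears a pyridine ring, joined through the carbon next but one to the ring nitrogen. The products are open-chain vinylketenes: C2 is the ketene carbon, double-bonded to C4 and to oxygen, while C8-C6 is the alkene, drawn trans, with the group on C6.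

A barrier means, for both members, the height above the reactant at its lowest located minimum; the numbers compared are electronic energies in the gas phase; two barriers that lie 1.0 kcal/mol or less apart count as too close to call; one set of geometries, from B3LYP-D3(BJ)/def2-SVP, serves both levels.

For the (trimethylsilyl)methyl member the barrier at B3LYP-D3(BJ)/def2-SVP is 23.0 kcal/mol, for the 3-pyridyl member it is 18.7 kcal/mol; the gap is 4.3 kcal/mol, and the lower barrier is the 3-pyridyl member's.

The (trimethylsilyl)methyl member comes to a barrier of 26.1 kcal/mol at ωB97M-V/def2-TZVP, the 3-pyridyl member to one of 23.4 kcal/mol: the two lie 2.7 kcal/mol apart, and the 3-pyridyl member has the lower barrier.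

The (trimethylsilyl)methyl member's barrier moves by +3.1 kcal/mol from B3LYP-D3(BJ)/def2-SVP to ωB97M-V/def2-TZVP, the 3-pyridyl member's by +4.7 kcal/mol: the gap (the 3-pyridyl member's barrier less the (trimethylsilyl)methyl member's) goes from -4.3 kcal/mol to -2.7 kcal/mol and so moves by 1.6 kcal/mol.

Across 350 counted pairs of 307 reactions in this class, barriers move by 3.1 kcal/mol in the median, gaps by 0.5 kcal/mol, each taken without its sign; in eight of ten pairs the gap moves by 0.9 kcal/mol at most; among the 237 pairs with a called gap at B3LYP-D3(BJ)/def2-SVP the order is the same at ωB97M-V/def2-TZVP for 192, the other way round for none and too close to call for 45; the count takes in this pair too.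

With a further pair of the class in view, take the gap at B3LYP-D3(BJ)/def2-SVP as the estimate of the gap at ωB97M-V/def2-TZVP, usually to within 0.9 kcal/mol; a single barrier is another matter: its median move, 3.1 kcal/mol, is at least twice the gap's, 0.5 kcal/mol; none of these numbers says how accurate either level is.

The gap of this pair moves by 1.6 kcal/mol, which lies beyond the 0.9 kcal/mol that covers eight cases of ten; the order of the two holds, with the 3-pyridyl member the lower at B3LYP-D3(BJ)/def2-SVP as at ωB97M-V/def2-TZVP.

How often such an estimate holds was counted on some computed cases of the class; for further cases it may hold less often.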